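Before trusting a number, ask what changes. In the reactant `C[N@@+:4]1(NN)[CH-:1][C@@H:2]1O` the atoms N4, C1 and C2 make up a ring of three atoms as drawn; N4 carries a formal positive charge, C1 a formal negative one, and C2 bears a hydroxyl group. In the product `C[N:4](NN)/[CH:1]=[CH:2]\O` that ring is gone. N4-C2 breaks. C1-C2 rises to a double bond. N4 keeps its bond to C1, and both formal charges vanish from the drawing. Nothing forms, and there is one molecule on either side. Which other reactions change the same bonds, and what can they tell about this one before it is treated itself?

What makes these reactions one class: N4-C2 breaks, and C1-C2 changes its bond order; one reactant molecule; the RGD1 data set, computed anew at B3LYP-D3(BJ)/def2-SVP. Nothing else is shared by rule. The numbers of the class are counted over 33 of the reactions of this class from the RGD1 data set that we have computed anew, drawn by lot, each with a path of our own that joins its two ends.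

A sceptic asks next whether such a collection is worth consulting at all. How close does it come when it is turned on its own members? To read an answer in energy, the convention has to be fixed, and it is this: unless something else is named, an energy here is an electronic energy at ωB97M-V/def2-TZVP on geometries from B3LYP-D3(BJ)/def2-SVP in the gas phase, and a barrier is counted from the minimum at the reactant end of the path. The test of the card on itself yields a mean absolute error of 2.7 kcal/mol for the card's own estimate of the barrier in electronic energy (the median of the other members), each member left out in turn. A mean error hides how the misses are spread, and a count helps here: for 61% of the members the left-out estimate lies within two kcal/mol of the calculated barrier.

With that reliability in mind, where does the middle of the collection lie? The anchor is a median barrier of the class of 10.2 kcal/mol in electronic energy above the minimum at the reactant end of the path. How wide is the spread toward the upper end? Toward that end stands a 90th-percentile barrier of the class of 16.2 kcal/mol. And what does the collection give back in energy? The collection has a median reaction energy of the class of -50.7 kcal/mol in electronic energy. These are numbers of a collection; the barrier of this reaction is still to be asked for.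

What, then, does the card say for the present molecule, and how did that turn out? In the test, the class card's estimate of 10.2 kcal/mol for the barrier in electronic energy above the minimum at the reactant end of the path at ωB97M-V/def2-TZVP//B3LYP-D3(BJ)/def2-SVP in the gas phase, made without this reaction, came out 1.3 kcal/mol too low.

The estimate is a borrowed number, so the case's own values have to be set beside it. For the opening of this ring the calculation finds a barrier of 11.5 kcal/mol in electronic energy above the minimum at the reactant end of the path at ωB97M-V/def2-TZVP//B3LYP-D3(BJ)/def2-SVP in the gas phase. What lies at the other end of the path? The step comes with a reaction energy of -54.3 kcal/mol in electronic energy between the minima at the two ends of the path at ωB97M-V/def2-TZVP//B3LYP-D3(BJ)/def2-SVP in the gas phase. Where on the path does the saddle point lie? On that question, this is a central transition state.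

One question remains, and it is about geometry: how long is the breaking bond when the top is reached? The reacting atoms form a ring of three atoms at the transition state, and N4-C2 is the side that is lost. Among the saddle points of the collection the range is marked by a 10th-percentile N4-C2 length of 1.73 Å at the transition states of the class and a 90th-percentile N4-C2 length of 1.93 Å. Can the card name a length for this molecule too? It can: the class card's estimate of 1.83 Å for N4-C2 at the transition state, made without this reaction, came out 0.05 Å too short. The optimised saddle point of this reaction itself has N4-C2 at 1.88 Å at the transition state.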